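Two computed cases are taken up side by side: `CC[C@@H]1[N:11](C)[CH2:9]1>>CC[C@@H]1[NH+:11](C)[CH-:9]1` and `C[C:8](C/[C:7](N)=[CH:5]\N)=[O:4]>>C[C@@:8]12C[C@:7]1(N)[C@H:5](N)[O:4]2`. Which has the higher barrier, the shift of a hydrogen from carbon to nitrogen within an aziridine or the closure of an oxetane ring between the ketone and the alkene of a diamino ketone, and how does the gap between the two in electronic energy compare with the gap in free energy?

The first reaction starts from `CC[C@@H]1[N:11](C)[CH2:9]1`. The molecule is an aziridine: a saturated ring of three atoms, one nitrogen and two carbons. N11 is the ring nitrogen and carries a methyl group. One ring carbon is a stereocentre and carries an ethyl group and one hydrogen. The other ring carbon, C9, is a methylene unit, and H9 is one of its two hydrogens. N11 and C9 are direct neighbours in the ring; H9 passes between two atoms that are themselves bonded. Two bonds change. C9-H9 breaks and N11-H9 forms. The product is `CC[C@@H]1[NH+:11](C)[CH-:9]1`. The ring, the ethyl group, the methyl group and the stereocentre are all still there. New are two formal charges: N11 now has four bonds and is drawn with a positive charge, and C9 keeps one hydrogen and is drawn with a negative charge. The charges sit on adjacent atoms, and the molecule as a whole stays neutral. No heavy atom changes its partners.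

The second reaction starts from `C[C:8](C/[C:7](N)=[CH:5]\N)=[O:4]`, an open chain. C8 is the carbon of a methyl ketone and O4 is its oxygen. A methylene group links C8 to C7. C7 and C5 are the two carbons of an alkene, and each carries a primary amino group; C5 also carries one hydrogen. Two bonds form. C8-C7 forms between the carbonyl carbon and the alkene carbon that is joined to the methylene group, and C5-O4 forms between the other alkene carbon and the carbonyl oxygen. C7-C5 drops to a single bond, and C8-O4 drops to a single bond too. At the saddle point the reacting atoms C8, C7, C5 and O4 form a ring of four. The product, `C[C@@:8]12C[C@:7]1(N)[C@H:5](N)[O:4]2`, is bicyclic. An oxetane ring holds O4, C8, C7 and C5, and a cyclopropane ring holds C8, C7 and the methylene carbon; the two rings share the bond between C8 and C7. Neither the carbonyl group nor the alkene is left. Three stereocentres are drawn where there were none, at C8, C7 and C5. Both amino groups, the methyl group and every bond to hydrogen are carried through unchanged.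

Read side by side, the drawings show likenesses. Each reaction turns a single molecule into a single isomer, each molecule contains nitrogen, and each product holds a ring of three atoms. They also show differences. The aziridine keeps its skeleton and moves one hydrogen, and its product bears formal charges. The diamino ketone keeps all its hydrogens where they are, rebuilds its skeleton of carbon and oxygen from a chain into two fused rings, and ends uncharged. The number of changing bonds, the elements involved and the functional groups differ as well. The comparison is of two individual cases, which differ in much besides what is singled out next. Of the contrasts one is taken up: in the first reaction a hydrogen is among the atoms whose bonds form or break, in the second reaction none is; both start from one molecule and end as one.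

The level is ωB97M-V/def2-TZVP on geometries from B3LYP-D3(BJ)/def2-SVP in the gas phase throughout; each barrier is counted from the minimum at the reactant end of the path. Temperature 298.15 K; zero-point and thermal terms from a frequency calculation at B3LYP-D3(BJ)/def2-SVP. The first reaction's barrier in kcal/mol: electronic energy 66.1; with zero-point energy 62.8; enthalpy 62.9; free energy (harmonic, 1 atm) 62.8; free energy (low modes after Grimme, 1 M) 62.8. For the second reaction, in kcal/mol: 61.6 in electronic energy, 60.1 with zero-point energy, 59.6 as an enthalpy, 61.0 as a free energy (harmonic, 1 atm), 60.8 as a free energy (low modes after Grimme, 1 M). Moving the standard state from 1 atm to 1 M leaves both free-energy barriers as they are: in each reaction one species goes in and one saddle point comes out. The low modes' treatment after Grimme moves the first reaction's barrier by 0.0 and the second's by -0.2 kcal/mol in the last step, apart from the standard state.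

For the aziridine's hydrogen shift, placed among computed reactions of its own kind, -3.3 kcal/mol is the first reaction's zero-point step; the 624 reactions from one molecule, where a hydrogen goes from carbon to nitrogen, have a median of -3.9, with the first tenth at -4.9 and the last at -3.1 kcal/mol: it lies between the two tenths. The ring closure of the diamino ketone has a reference group of its own: the second reaction's zero-point step, -1.5 kcal/mol, lies between the first and the last tenth of the 2,894 reactions from one molecule with no hydrogen among the atoms whose bonds form or break, whose changing bonds close a ring of four: median -1.9, first and last tenth -3.3 and -0.8 kcal/mol. With hydrogen shift and ring closure side by side, adding zero-point energy moves the first reaction's barrier by -3.3 and the second reaction's by -1.5 kcal/mol: the first reaction's step is the lower by 1.8 kcal/mol. The aziridine as drawn has eleven bonds to hydrogen, all of them to carbon; the diamino ketone has ten, six to carbon and four to nitrogen. Counted in the calculation, above 2,500 cm-1 the first reaction has eleven modes in the reactant and ten at the saddle point, the second ten and ten; in both the first count equals the number of bonds to hydrogen atoms. Of the aziridine's eleven, one is C9-H9, which breaks, while N11-H9 forms. Sorting by the bonds to hydrogen, the calculation finds that the modes above 2,500 cm-1 move the first reaction's barrier by -4.5 and the second's by +0.1 kcal/mol: the first reaction's part is the lower by 4.6 kcal/mol; all other modes together move the first's by +1.2 and the second's by -1.6 kcal/mol. Across pairs that put a hydrogen shift beside a reaction of heavy atoms, the zero-point step is the lower where a hydrogen is among the atoms whose bonds form or break, as in 79 of 100 pairs of this kind. The modes above 2,500 cm-1 are the stretches of the bonds to hydrogen; in the first reaction the hydrogen whose bond breaks has no such stretch at the saddle point, and that stretch's zero-point energy comes off the barrier. For the hydrogen shift in the aziridine and the ring closure of the diamino ketone, in electronic energy the first reaction's barrier is the higher by 4.5 kcal/mol, in free energy (low modes after Grimme, 1 M) by 2.0 kcal/mol: the gap has shrunk by 2.5 kcal/mol.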